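On seeing the four-membered ring `O[C@H:3]1[CH:9]=[CH:1][C@@H:6]1O` beside the open chain `O/[CH:3]=[CH:9]/[CH:1]=[CH:6]/O`, the forecaster thought of a thermal electrocyclic ring opening that would run in a conrotatory sense. It reasoned that C3 and C6 would twist in the same direction as the electron pair between them passes into the new pi system.

What the drawings themselves say is plain. The ring has four carbon atoms, with a hydroxy group on C3 and another on C6, and these two groups are trans to one another. C3-C6 breaks. C3-C9 rises to a double bond, C9-C1 drops to a single bond, and C6-C1 rises to a double bond. The product is a diene with a hydroxy group at each end.

The forecaster argued that a lone-pair donor on a carbon of the breaking bond should turn outward and should stabilise the transition state. It reasoned that the trans arrangement would let both hydroxy groups turn outward in one conrotatory sense. Two cooperating donors were expected to bring the barrier below that of an unsubstituted ring of this kind. On the geometry, the forecaster assumed that the release of energy would keep the transition state from being late. It reasoned as well that the breaking bond would have to be stretched past a normal single bond before the pi system could form. The forecaster concluded that the stretched distance would lie roughly midway between the ring bond and the separated chain ends, and that the transition state would therefore be central.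

The calculation starts from a ring with C3-C6 at 1.59 Å at the reactant end of the path. The optimised saddle point, where the reacting atoms form a ring of four, has C3-C6 at 2.10 Å at the transition state. On this distance, the forecast of 2.12 Å for C3-C6 is 0.02 Å longer than the calculated value and counts as a hit.

For the energies, barriers are counted from the minimum at the reactant end of the path; unless something else is named they are given in electronic energy, in the gas phase, at ωB97M-V/def2-TZVP//B3LYP-D3(BJ)/def2-SVP. The climb to the saddle point comes out as a barrier of 21.5 kcal/mol in electronic energy above the minimum at the reactant end of the path at ωB97M-V/def2-TZVP//B3LYP-D3(BJ)/def2-SVP in the gas phase. The blind forecast of 27.0 kcal/mol for the barrier in electronic energy above the minimum at the reactant end of the path at ωB97M-V/def2-TZVP//B3LYP-D3(BJ)/def2-SVP in the gas phase lies 5.5 kcal/mol over the calculated value. The step as a whole has a -10.7 kcal/mol reaction energy in electronic energy between the minima at the two ends of the path at ωB97M-V/def2-TZVP//B3LYP-D3(BJ)/def2-SVP in the gas phase, and the path has a single stage.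

How far the bonds have come at the saddle point is a question for the bond orders; the charges are IAO charges and the bond orders are of Wiberg's kind, in the IAO basis, at B3LYP-D3(BJ)/def2-SVP. The computed values include a bond order of 0.50 for C3-C6 at the transition state and a bond order of 1.60 for C9-C1. The two flanking bonds show a bond order of 1.27 for C3-C9 and a bond order of 1.27 for C6-C1. By the same count, C3-C6 has covered 48% of the way to its product bond order. As to where the saddle point lies along the path, the blind forecast that the transition state would be central holds: the saddle point is central.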